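`C[C:9](C)=[CH:10]OC(F)(F)F.C1CC1[C:7](=[O:2])[O:6][OH:5]>>C[C:9]1(C)[C@H:10](OC(F)(F)F)[O:5]1.C1CC1[C:7]([OH:2])=[O:6]`

`C[C:9](C)=[CH:10]C(F)(F)F.C1CC1[C:7](=[O:2])[O:6][OH:5]>>C[C:9]1(C)[C@@H:10](C(F)(F)F)[O:5]1.C1CC1[C:7]([OH:2])=[O:6]`

The two reactions drawn here belong to one class: read from left to right, each is an epoxidation of an alkene by a peracid (the Prilezhaev reaction).

In both the trifluoromethoxy member and the trifluoromethyl member the oxidant is the same peracid: its carbon C7 carries a cyclopropane ring and a doubly bonded oxygen, O2, and is singly bonded to O6, which continues through O5 to the hydrogen H5. The alkene also has a common frame, in which C9 carries two methyl groups and is doubly bonded to C10, and C10 carries one hydrogen. The drawn bond changes are the same in both members. The O5-O6 bond breaks, while C9-O5 and C10-O5 form, and the C9-C10 bond drops to a single bond. The O5-H5 bond breaks and the H5-O2 bond forms. C7-O2 drops to a single bond, and O6-C7 rises to a double bond. The one group that differs stands on C10, an atom that gains a bond to O5. In the trifluoromethoxy member, C10 is bonded to an oxygen atom that carries a carbon with three fluorine atoms. In the trifluoromethyl member, C10 is bonded directly to a carbon with three fluorine atoms. Each reaction gives an epoxide, a three-membered ring of two carbons and one oxygen. One ring carbon of the epoxide bears the two methyl groups and the other bears the varied group. The second product in both members is cyclopropanecarboxylic acid.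

Which barrier is the lower is said only for gaps over 1.0 kcal/mol; the zero of both barriers is the separated molecules; both media are asked on one set of geometries, optimised in the gas phase; every barrier below is an electronic energy at B3LYP-D3(BJ)/def2-SVP.

In the gas phase the calculation gives 10.1 kcal/mol for the trifluoromethoxy member and 13.3 kcal/mol for the trifluoromethyl member; between the two lies a gap of 3.2 kcal/mol, the trifluoromethoxy member being the lower.

For the trifluoromethoxy member the barrier in a conductor-like polarizable continuum model of toluene is 9.1 kcal/mol, for the trifluoromethyl member it is 12.3 kcal/mol: the two lie 3.2 kcal/mol apart, and the trifluoromethoxy member has the lower barrier.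

Between the gas phase and the conductor-like model of toluene the two barriers move by -1.0 kcal/mol (the trifluoromethoxy member) and -1.0 kcal/mol (the trifluoromethyl member); the gap, the trifluoromethyl member's barrier less the trifluoromethoxy member's, stays at +3.2 kcal/mol: no move, to the tenth.

Taking the counted pairs of the class together, 549 pairs of 402 reactions, barriers move by 0.8 kcal/mol in the median, gaps by 0.3 kcal/mol, each taken without its sign; in eight of ten pairs the gap moves by 0.7 kcal/mol at most; where the gap is called in the gas phase, in 388 pairs, the order holds in the conductor-like model of toluene in 357, turns in none and is too close to call in 31; this pair is among those counted.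

Should a further pair of this class come up, what the gap is in the gas phase serves as the estimate in the conductor-like model of toluene, and 0.7 kcal/mol is what eight of ten keep within; a single barrier is another matter: its median move, 0.8 kcal/mol, is at least twice the gap's, 0.3 kcal/mol; the 0.7 kcal/mol comes from the spread of the gaps' moves and holds nothing of the error of the continuum model.

This pair's own move of the gap, 0.0 kcal/mol, lies within the 0.7 kcal/mol of eight in ten; the pair's order holds: the trifluoromethoxy member has the lower barrier in the gas phase and in the conductor-like model of toluene.

How often such an estimate holds was counted on some computed cases of the class; for further cases it may hold less often.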